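Seeing `Fc1cc(F)cc([C:2]([O:1][CH2:5][C:8]#[CH:3])=[CH2:6])c1>>Fc1cc(F)cc([C:2](=[O:1])[CH2:6][CH:3]=[C:8]=[CH2:5])c1`, the forecaster thought first of one cyclic shift through six atoms. The step drawn here, read from left to right, is a propargyl Claisen-type [3,3]-sigmatropic rearrangement to an allene.

The drawing alone settles the connections. O1 is bonded to C2 and to C5. C2 bears the difluorophenyl ring and the double bond to the methylene end C6, and C5 leads through C8 to the alkyne end C3. C6-C3 forms and O1-C5 breaks. In the same step C2-O1 rises to a double bond and C6-C2 drops to a single bond. The product is a ketone that carries an allene made of C3, C8 and C5.

What should the height of the barrier be? The forecaster reasoned that the ring on C2 would be mildly electron withdrawing. It thought that this ring would help the developing carbonyl at C2 only modestly. It reasoned that the ring would take some electron density from C6 and so weaken the push of that end toward C3. The alkyne end C3 was expected to be a poorer partner than an alkene would be, because it would have to bend and rehybridize. The allene should also be a less stable product than the corresponding diene would be. The forecaster concluded that the barrier should lie somewhat above that of a plain aliphatic analogue.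

What should the saddle point look like? The forecaster pictured the breaking carbon-oxygen bond stretched well past its resting length and still clearly interacting. It expected the forming carbon-carbon bond to be longer still, since two unsaturated centres need not approach closely before the electrons begin to shift. The forecaster argued that bond making and bond breaking would be balanced and that delocalization would peak midway. It concluded that the transition state should lie centrally between reactant and product.

Now the calculation, one question at a time. How many stages does the path have? The path has a single stage.

How stretched is the ether bond? A stretch needs a resting value, and the optimised reactant supplies an O1-C5 distance of 1.43 Å at the reactant end of the path. The saddle point has an O1-C5 distance of 1.66 Å at the transition state. The forecast of 1.95 Å for O1-C5 came out 0.29 Å too long.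

And the new bond? Its yardstick is the product, with a C6-C3 distance of 1.52 Å at the product end of the path. Against that stands a C6-C3 distance of 2.07 Å at the transition state. The forecast of 2.25 Å for C6-C3 came out 0.18 Å too long.

Distances say nothing yet about the electrons, and a measure for those has to be fixed. By bond order is meant the Wiberg bond order in the IAO basis, by charge the IAO charge, at B3LYP-D3(BJ)/def2-SVP. What do the two reacting pairs share? The calculation has C6-C3 with a bond order of 0.41 at the transition state and O1-C5 with a bond order of 0.65. Around C2 stand C2-O1 with a bond order of 1.24 and C6-C2 with a bond order of 1.44. Around C8 stand C5-C8 with a bond order of 1.28 and C8-C3 with a bond order of 2.41.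

Has charge moved along the breaking bond? On the oxygen side the path runs from O1 with a charge of -0.36 e at the reactant end of the path to O1 with a charge of -0.38 e at the transition state. On the carbon side it runs from C5 with a charge of -0.05 e at the reactant end of the path to C5 with a charge of -0.09 e at the transition state.

How far has each bond come on its own scale? C6-C3 has made 41% of its change in bond order, and O1-C5 has made 31% of its change in bond order. The two forming and breaking bonds have made 36% of their change in bond order on average, alongside a synchronicity of 0.86 at the transition state. Where on the path, then, does the saddle point stand? The blind forecast that the transition state would be central does not hold: the saddle point is early.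

Now the energies. Barriers are counted from the reactant at its lowest located minimum; unless something else is named they are given in electronic energy, in the gas phase, at ωB97M-V/def2-TZVP//B3LYP-D3(BJ)/def2-SVP.

How much energy lies between the two ends of the step? The calculation places between them a reaction energy of -25.1 kcal/mol in electronic energy between the separate, relaxed molecules of the two sides at ωB97M-V/def2-TZVP//B3LYP-D3(BJ)/def2-SVP in the gas phase.

Does the surrounding medium move the climb? For toluene, going from the gas phase to the SMD (solvation model based on density) continuum model of toluene at B3LYP-D3(BJ)/def2-SVP, in electronic energy, moves the barrier, counted from the reactant at its lowest located minimum, by 0.7 kcal/mol, which counts as about the same. For acetonitrile, going from the gas phase to the SMD (solvation model based on density) continuum model of acetonitrile at B3LYP-D3(BJ)/def2-SVP, in electronic energy, moves the barrier, counted from the reactant at its lowest located minimum, by 0.7 kcal/mol, which counts as about the same.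

How high is the climb itself, and how much hangs on the functional? On the geometries optimised at B3LYP-D3(BJ)/def2-SVP, the saddle point's and those of the minima on both sides, the barrier in electronic energy above the reactant at its lowest located minimum in the gas phase comes to 24.2 kcal/mol at B3LYP-D3(BJ)/def2-SVP, 24.1 kcal/mol at PBE0-D3(BJ)/def2-TZVP, 29.3 kcal/mol at ωB97X-D/def2-SVP, 29.4 kcal/mol at ωB97X-D/def2-TZVP and 29.3 kcal/mol at ωB97M-V/def2-TZVP. The blind forecast of 29.0 kcal/mol for the barrier in electronic energy above the reactant at its lowest located minimum at ωB97M-V/def2-TZVP//B3LYP-D3(BJ)/def2-SVP in the gas phase came out 0.3 kcal/mol too low, which counts as a hit.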